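`O=c1o[cH:6][c:5](C(F)(F)F)[cH:2][cH:9]1.CS[C:7]#[CH:8]>>CS[C:7]1=[CH:8][C@H:9]2C(=O)O[C@@H:6]1[C:5](C(F)(F)F)=[CH:2]2`

`O=c1o[cH:6][c:5](C(F)(F)F)[cH:2][cH:9]1.[CH:8]#[CH:7]>>O=C1O[C@@H:6]2[C:5](C(F)(F)F)=[CH:2][C@H:9]1[CH:8]=[CH:7]2`

Taken from left to right as drawn, the one reaction is a Diels-Alder reaction of a 2-pyrone with an alkyne and so is the other.

The one change between the two reactions is the group on C7: the methylthio member has a methylthio group there, the hydrogen member a hydrogen atom. On the left-hand side of each reaction stand two separate molecules. One is the same pyrone in both, a ring with a trifluoromethyl group. Its ring carbons run C6, C5, C2, C9, with C6 attached to the ring oxygen and C9 to the carbonyl carbon. The other is an alkyne, with C7 triple-bonded to C8. On the right-hand side stands one bicyclic molecule. Two bonds form, alike in both reactions: C9-C8 and C6-C7. No link between two atoms is lost. C7-C8, triple on the left-hand side, is a double bond on the right-hand side. C5-C6 drops to a single bond, C9-C2 drops to a single bond, and C2-C5 rises to a double bond. The carbonyl carbon and the ring oxygen now form an ester bridge between C9 and C6. The changed group sits directly on an atom whose bonds change. On the left-hand side it is on the alkyne carbon C7. On the right-hand side it is on the same atom, at one end of the new bond C6-C7 and next to C8, an end of the new bond C9-C8.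

Lower means further towards the negative; at 1.0 kcal/mol or less apart, two reaction energies are too close to call; the same structures, optimised at B3LYP-D3(BJ)/def2-SVP, are used for both kinds of energy, and the harmonic frequencies come from that level; both reaction energies are defined alike: the difference between the separate, relaxed molecules of the two sides, with the left-hand side subtracted; what is compared throughout is the reaction energy at B3LYP-D3(BJ)/def2-SVP in the gas phase; a molecule's zero-point-corrected energy takes in, beside the electronic energy, the energy that its harmonic vibrations keep at absolute zero.

Taken in electronic energy, the reaction energy is -41.4 kcal/mol in the methylthio member's case and -39.7 kcal/mol in the hydrogen member's: a difference of 1.7 kcal/mol, and the methylthio member lies lower.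

In the zero-point-corrected energy, -36.9 kcal/mol is computed as the reaction energy of the methylthio member, -34.6 kcal/mol as that of the hydrogen member; the methylthio member's reaction energy is the lower of the two, by 2.3 kcal/mol.

The difference, the hydrogen member's reaction energy less the methylthio member's, is itself a reaction energy: that of a formal exchange, the hydrogen member's reaction run forwards and the methylthio member's run backwards.

On going from electronic energy to the zero-point-corrected energy the reaction energy of the methylthio member shifts by +4.5 kcal/mol, the one of the hydrogen member by +5.1 kcal/mol; that takes the difference from +1.7 kcal/mol to +2.3 kcal/mol: a change of 0.6 kcal/mol.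

In this class, where 533 pairs of 315 reactions are counted, one reaction energy shifts by 4.2 kcal/mol and a pair's difference by 0.2 kcal/mol (median sizes); in eight pairs out of ten the difference changes by 0.6 kcal/mol at most; for the 414 pairs that can be ranked in electronic energy, the ranking in the zero-point-corrected energy is the same in 393, reversed in none and too close to call in 21; this pair is part of that count.

If the pair is a new one of this class, no correction is applied: the difference in electronic energy is taken over in the zero-point-corrected energy, and eight times out of ten that misses by 0.6 kcal/mol or less; the lower member stays the lower in 393 of 414 pairs that can be ranked; single reaction energies are shifted at least twice as much, 4.2 kcal/mol against 0.2 kcal/mol in the median; the 0.6 kcal/mol reflects how the differences scatter, not how accurate the harmonic treatment is.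

This pair: a change of 0.6 kcal/mol in the difference, within the 0.6 kcal/mol that covers eight pairs in ten; in electronic energy as in the zero-point-corrected energy, the lower reaction energy belongs to the methylthio member.

How often such an estimate holds was counted on some computed cases of the class; for further cases it may hold less often.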